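The acetyl member: `CC(=O)[N-:7]/[N+:3](C)=[N:2]/C.C/[CH:8]=[CH:1]/C>>CC(=O)[N:7]1[N:3](C)[N:2](C)[C@@H:8](C)[C@@H:1]1C`

The trifluoroacetyl member: `C/[N:2]=[N+:3](\C)[N-:7]C(=O)C(F)(F)F.C/[CH:8]=[CH:1]/C>>C[N:2]1[N:3](C)[N:7](C(=O)C(F)(F)F)[C@H:1](C)[C@H:8]1C`

The pair shown is made of two reactions of a single class: from left to right as drawn, a 1,3-dipolar cycloaddition of an azimine to an alkene each time.

The single change between the two structures is the group on N7: an acetyl group in the acetyl member, a trifluoroacetyl group in the trifluoroacetyl member, where three fluorine atoms replace the three hydrogen atoms of the acetyl methyl group. On the left-hand side of each reaction stand two molecules. One is the open-chain azimine, with the nitrogen chain N2, N3, N7, a double bond between N2 and N3, a formal positive charge on N3 and a formal negative charge on N7. The other is the alkene, with its double bond between C8 and C1. On the right-hand side stands one uncharged molecule, a five-membered ring of N7, N3, N2, C8 and C1. The right-hand side has two bonds that the left-hand side lacks: N2-C8 forms, and N7-C1 forms. N2-N3 drops to a single bond, and C8-C1 drops to a single bond. No pair of atoms bonded on the left-hand side is separated on the right-hand side. The changed group is bonded through its carbonyl carbon to N7 on both sides. N7 bears the negative charge on the left-hand side and is a ring atom at one end of the N7-C1 bond on the right-hand side, so the group stands directly on an atom whose bonds change. The carbon that bears the fluorine atoms in the trifluoroacetyl member stands further off, two bonds from N7.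

The four reaction energies are electronic energies, computed at B3LYP-D3(BJ)/def2-SVP; a reaction energy is, for both members, the difference between the separate, relaxed molecules of the two sides, left-hand side subtracted from right-hand side; lower means further towards the negative; at 1.0 kcal/mol or less apart, two reaction energies are too close to call; reactants and products keep their gas-phase structures, and the solvent model is applied to these in a single-point calculation.

In the gas phase the acetyl member shows a reaction energy of -45.5 kcal/mol, the trifluoroacetyl member one of -44.2 kcal/mol: a difference of 1.3 kcal/mol, and the acetyl member lies lower.

For the reaction energy in a conductor-like polarizable continuum model of toluene the calculation returns -42.8 kcal/mol for the acetyl member and -40.7 kcal/mol for the trifluoroacetyl member; the acetyl member's reaction energy is the lower of the two, by 2.1 kcal/mol.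

On paper, the trifluoroacetyl member's reaction forwards and the acetyl member's backwards add up to an exchange, whose energy is the trifluoroacetyl member's reaction energy less the acetyl member's.

Between the gas phase and the conductor-like model of toluene the shifts in reaction energy are +2.7 kcal/mol for the acetyl member, +3.5 kcal/mol for the trifluoroacetyl member; the difference between the two changes by 0.8 kcal/mol, from +1.3 kcal/mol to +2.1 kcal/mol.

For 289 pairs from 214 reactions of the class, a reaction energy shifts by 3.3 kcal/mol in the median, a difference by 0.5 kcal/mol (sizes only); eight in ten differences change by 0.9 kcal/mol at most; of 224 pairs with a lower member in the gas phase, that member is still the lower in the conductor-like model of toluene in 207, the other one in none, and the call is too close in 17; that count includes this pair.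

On a further pair from this class, carry the difference in the gas phase over unchanged; eight times out of ten the difference in the conductor-like model of toluene lies within 0.9 kcal/mol of that; in 207 of the 224 ranked pairs the lower member stays the same; one reaction energy alone shifts by 3.3 kcal/mol in the median, at least double the 0.5 kcal/mol of a difference; what is measured is the change of medium, not the error of the continuum model.

Carried over unchanged, this pair's difference would be off by 0.8 kcal/mol, within the 0.9 kcal/mol allowed; the acetyl member stays the lower member, in the gas phase and in the conductor-like model of toluene.

How often such an estimate holds was counted on some computed cases of the class; for further cases it may hold less often.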